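I have this reaction, `O=c1o[cH:4][c:7](C(F)(F)F)[cH:9][cH:1]1.CC(C)(C)[C:6]#[CH:5]>>CC(C)(C)[C:6]1=[CH:5][C@H:1]2C(=O)O[C@@H:4]1[C:7](C(F)(F)F)=[CH:9]2`: which bonds have to be made and broken?

The step drawn here, read from left to right, is a Diels-Alder reaction of a 2-pyrone with an alkyne.

Two bonds have to be made: C1-C5 and C4-C6. No bond has to be broken outright, and four others change order in the same step. Take the pyrone as drawn. It is a six-membered ring of five carbons and one oxygen, with a carbonyl group on the carbon next to the ring oxygen. Going round from that oxygen come C4, C7, C9 and C1, and C1 closes the ring back to the carbonyl carbon. C1, C4 and C9 each carry a hydrogen, and C7 carries the trifluoromethyl group. Written with localised bonds, the ring has its double bonds at C7-C4 and C1-C9, joined by the single bond C9-C7. The partner is a terminal alkyne with the triple bond C5-C6: C5 carries a hydrogen and C6 carries a tert-butyl group. The hydrogen-bearing end, C5, joins C1, the carbon beside the carbonyl group. The end with the tert-butyl group, C6, joins C4, the carbon beside the ring oxygen. C7-C4 drops to a single bond, C1-C9 drops to a single bond, C9-C7 rises to a double bond, and C5-C6 is left as a double bond.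

The product is bicyclic: a new six-membered carbocycle of C1, C5, C6, C4, C7 and C9, bridged between C1 and C4 by the intact ester group. C1 now bears its hydrogen, the carbonyl carbon, C9 and C5; C4 now bears its hydrogen, the ester oxygen, C7 and C6.

B3LYP-D3(BJ)/def2-SVP, gas phase, for energies, geometries and harmonic frequencies alike; in this class two molecules meet at the saddle point, and both barriers count from the separated molecules. Zero-point energy is what a molecule's vibrations keep at absolute zero; a barrier takes in its change from starting point to saddle point. The barrier goes from 17.6 kcal/mol in electronic energy to 18.5 kcal/mol with zero-point energy: by +0.9 kcal/mol. In the 157 reactions counted for this class the median correction is +0.7 kcal/mol, four in five from +0.5 kcal/mol to +1.0 kcal/mol. For a further reaction of the class: its electronic barrier plus 0.7 kcal/mol, margin 0.3 kcal/mol: enough in at least four of five counted reactions. This reaction's own sum, 18.3 kcal/mol, misses the computed 18.5 kcal/mol by 0.2 kcal/mol: inside the margin.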